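`N[c:4]1[cH:6][cH:5][nH][c:8]1N`

Which bonds have to be made and broken here, and between which of the labelled atoms C4, C5, C6 and C8? Read them off the reaction as drawn: `N[c:4]1[cH:6][cH:5][nH][c:8]1N>>N[C:4]1=[CH:6][CH:5]2N[C:8]12N`. The steps of its class are taken from two public data sets and computed anew: those in which the same pattern of bonds between the same elements forms, breaks and changes in order.

Start on the left. The reactant is a pyrrole carrying two amino groups: a five-membered ring of one nitrogen, C8, C4, C6 and C5, with a hydrogen on that nitrogen. C8 stands next to the ring nitrogen and bears one amino group; its neighbour C4 bears the other. C6 and C5 carry one hydrogen each, and C5 is the second carbon bonded to the ring nitrogen. As drawn, the ring holds two double bonds, C8-C4 and C5-C6, joined by the single bond C4-C6. Are there charges to keep track of? None: every atom is formally neutral on both sides, and no hydrogen changes its place.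

Now the changes. What has to be made? One new bond: C8-C5 forms, between the two carbons that flank the ring nitrogen. What has to be broken? In the drawing, no link between two atoms is lost; what changes is the order of three bonds. C8-C4 drops to a single bond. C5-C6 drops to a single bond. C4-C6 rises to a double bond.

What is new in the product? Two fused rings share the new bond: a three-membered ring of C8, C5 and the nitrogen, and a four-membered ring of C8, C4, C6 and C5. C8 now bears four single bonds: to its amino group, the nitrogen, C4 and C5. C5 bears its hydrogen, the nitrogen, C6 and C8, all by single bonds.

Gas phase, electronic energies, barriers from the minimum at the reactant end of the path; the geometries come from B3LYP-D3(BJ)/def2-SVP. This step's barrier is 94.5 kcal/mol at M06-2X/def2-TZVP and 93.1 kcal/mol at ωB97M-V/def2-TZVP: it moves by -1.4 kcal/mol. The class's own record, 60 steps computed alike: a median move of -1.2 kcal/mol, eight of ten from -1.9 kcal/mol to -0.7 kcal/mol: this step lies inside that span. What to allow for on a next step of this class computed alike: 0.7 kcal/mol around the barrier at M06-2X/def2-TZVP with the class's median added, as in eight of ten or more of these steps. This step's own sum, 93.3 kcal/mol, misses its barrier at ωB97M-V/def2-TZVP by 0.2 kcal/mol: within the allowance; without the median added the miss is 1.4 kcal/mol; this step is itself among the 60 steps counted.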